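Student: What has to happen to the bonds in `C[C@H:5]1[CH:6]=[C:3](c2cccc(Cl)c2)[CH2:7][N:9]=[N:8]1>>C/[CH:5]=[CH:6]\[C:3](c1cccc(Cl)c1)=[CH2:7].[N:9]#[N:8]`, and how far does its barrier move between two kinds of calculation?

Tutor: Start with the bonds. C5-N8 and C7-N9 have to break, and no two atoms that stood apart become bonded; what is made grows out of bonds already in place, C5-C6, C3-C7 and N9-N8. As drawn, from left to right, this step is a retro-Diels-Alder loss of dinitrogen from a 3,6-dihydropyridazine to a diene.

Now walk round the ring of the reactant. It has six atoms, in the order N8, N9, C7, C3, C6, C5. C5 is a stereocentre: it carries a methyl group and one hydrogen and is bonded to N8 and C6. N8 and N9 are joined by a double bond. N9 is bonded to C7, a methylene carbon. C7 is bonded to C3, which carries a phenyl ring with chlorine at a meta position. C3 is joined to C6, which bears one hydrogen, by the carbon-carbon double bond of the ring. Each bond that breaks joins a nitrogen to a saturated carbon: C5 on the side of N8, C7 on the side of N9.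

With C5-N8 and C7-N9 gone, the ring is open and N8 and N9 leave as dinitrogen, joined by a triple bond. In the diene, C5-C6 rises to a double bond, C3-C7 rises to a double bond, and C6-C3 drops to a single bond. C7 is now a terminal methylene, C3 keeps the aryl ring, and C5 is no longer a stereocentre; the methyl group and C3 are drawn cis across C5-C6.

The geometries come from B3LYP-D3(BJ)/def2-SVP; the barriers, electronic energies in the gas phase, count from the reactant at its lowest located minimum. This step's barrier reads 14.6 kcal/mol at B3LYP/def2-SVP and 13.9 kcal/mol at B3LYP-D3(BJ)/def2-SVP, a move by -0.7 kcal/mol. Of its class 326 steps are computed alike: for them that move has a median of -0.2 kcal/mol, and eight of ten lie between -0.8 kcal/mol and +0.4 kcal/mol: this step lies inside that span. Between B3LYP/def2-SVP and B3LYP-D3(BJ)/def2-SVP the class's median move is small, -0.2 kcal/mol: on a next step of this class computed alike it is the allowance that counts: 0.6 kcal/mol around the barrier at B3LYP/def2-SVP with the median added, as in eight of ten or more of these steps. For this step the sum is 14.4 kcal/mol and the barrier at B3LYP-D3(BJ)/def2-SVP 13.9 kcal/mol: 0.5 kcal/mol apart, within the allowance.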